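Which number is "the barrier" of the step `c1c(ccc(Cl)c1Cl)CNC(=O)c1c(c(n(-c2cc(Cl)c(Cl)cc2)n1)-n1ccc[c:1]1[Cl:2])C.c1cccc[c:8]1[O-:5]>>n1([c:1](ccc1)[O:5][c:8]1ccccc1)-c1c(C)c(C(=O)NCc2ccc(Cl)c(c2)Cl)nn1-c1cc(Cl)c(Cl)cc1.[Cl-:2]`, when one saddle point can be quoted in more than one kind of energy and from more than one zero?

The substrate holds a five-membered ring with one nitrogen, and this nitrogen is bonded to a second five-membered ring, which has two nitrogens. That second ring also bears a methyl group, an amide group with a dichlorobenzyl group on its nitrogen, and, on a ring nitrogen, a dichlorophenyl group. C1 sits next to the nitrogen of the one-nitrogen ring; it bears Cl2, and its other ring neighbour is a carbon with one hydrogen. In the phenoxide, O5 carries the negative charge and is bonded to C8 of a benzene ring. From left to right, the new bond C1-O5 forms and C1-Cl2 breaks, and Cl2 appears as chloride. The drawing shows an attack by an anion at an aromatic carbon that bears a halogen.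

How high is the saddle point? How far does the number shift between kinds of energy? And where does the count begin?

For the answer, the zero is the isolated molecules, with gas-phase electronic energy, if nothing else is said. Coordinates and energies were taken from OrbMol v2, which is a neural network potential. The calculation assigns the step a barrier of 5.6 kcal/mol in electronic energy above the separate molecules. The path was followed from a single starting conformer.

The next kind of energy here is free energy, which carries a treatment of low modes. The treatment after Grimme gives each vibration an entropy between that of a harmonic oscillator and that of a free rotor, closer to the rotor the softer the vibration, while zero-point energy and enthalpy stay harmonic. In free energy this step has a barrier of 18.2 kcal/mol in free energy (298 K and 1 atm, Grimme's treatment of low modes) above the separate molecules. The barrier from the isolated molecules climbs by 12.6 kcal/mol as free energy is used instead of electronic energy.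

Where else can the count begin? The two partners offer a second zero, and the same saddle point gets a new number from it. In electronic energy the step now has a barrier of 22.7 kcal/mol in electronic energy above the complex of both partners. From the complex of both partners the electronic barrier is 17.1 kcal/mol higher than from the separated molecules. In free energy the same zero gives the step a barrier of 21.9 kcal/mol in free energy above the partners' complex.

What remains is where the step leads. The reaction has a reaction energy of -25.1 kcal/mol in electronic energy between the two end minima, the products lying together as one complex (a count from the complex of the reactants, not from the separate molecules). The potential imitates ωB97M-V/def2-TZVPD. One shift fitted to DFT on similar steps lowered the energy of the saddle point by three tenths of a kcal/mol.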